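I start with what the forecaster could see. It had the two drawn structures, the list of bonds that change, the level and the medium. It had no number of the calculation. I put myself in the same seat and read the structures.

The reactant is `[H]/N=[C:5]([C:1](C)=O)/[CH:6]=[CH:3]/O`. C5 is the imine carbon. It carries the acetyl group through C1. It also carries the chain that runs through C6 to C3, and C3 bears the hydroxyl group. The product is `C[C:1](=O)[CH:3](O)[CH:6]=[C:5]=N`. There the acetyl carbon C1 sits on C3. So C1-C5 breaks and C1-C3 forms. One group moves across three carbons. The reacting atoms C1, C5, C6 and C3 close a ring of four atoms at the transition state.

Now the forecast. The forecaster reasoned that the acetyl group migrates in one go from one end of the three-carbon unit to the other. It thought that the carbonyl group could engage the receiving carbon in the plane of the migration. That should ease the barrier compared with the shift of an alkyl group. It argued that one carbon-carbon bond would be cut in part while the new one was only made in part, and that this cost should still be paid. It expected the hydroxyl group on C3 to help the receiving end. It expected the imine nitrogen to help the end that is left. The forecaster judged the product to be the poorer of the two minima, because a conjugated array would be traded for a cumulated unit. From that it inferred that the saddle point should lie toward the product side. The forming bond should then be rather short, and the breaking bond should be stretched somewhat further.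

I commit to that picture and go to the geometry. I take the old bond as my starting mark: the optimised reactant has a C1-C5 distance of 1.53 Å at the reactant end of the path. At the saddle point I find a C1-C5 distance of 1.81 Å at the transition state. On this breaking bond, the forecast of 2.10 Å for C1-C5 was 0.29 Å too long. Next the new bond. The same structure shows a C1-C3 distance of 1.85 Å. The forecast of 2.05 Å for C1-C3 was 0.20 Å too long. For reference, the finished bond has a C1-C3 distance of 1.54 Å at the product end of the path.

How far have the bonds come? I need a convention here: charges are IAO charges and bond orders are Wiberg bond orders in the IAO basis, at B3LYP-D3(BJ)/def2-SVP. By that count, C1-C3 has made 52% of its change in bond order at the transition state, and C1-C5 has made 47% of its change in bond order. The backbone shows a C5-C6 bond order of 1.19 and a C3-C6 bond order of 1.16. I also note that on average the two forming and breaking bonds stand at 50% of their change in bond order. As to where the saddle point lies, the blind forecast that the transition state would be late does not hold: the saddle point is central.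

Now the height. One convention before any energy: what follows is electronic energy at ωB97M-V/def2-TZVP on geometries from B3LYP-D3(BJ)/def2-SVP in the gas phase wherever nothing else is named, with each barrier counted from the minimum at the reactant end of the path. The two ends of the path are separated by a reaction energy of 7.8 kcal/mol in electronic energy between the minima at the two ends of the path at ωB97M-V/def2-TZVP//B3LYP-D3(BJ)/def2-SVP in the gas phase. Then the climb itself, which the calculation puts as a barrier in electronic energy above the minimum at the reactant end of the path at ωB97M-V/def2-TZVP//B3LYP-D3(BJ)/def2-SVP in the gas phase that comes to 74.9 kcal/mol. Set against this number, the blind forecast of 36.0 kcal/mol for the barrier in electronic energy above the minimum at the reactant end of the path at ωB97M-V/def2-TZVP//B3LYP-D3(BJ)/def2-SVP in the gas phase was 38.9 kcal/mol too low.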